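`CN(C)C(=O)[CH2:2][C:9](=O)[CH:3]=[N+:1]=[N-:5]>>CN(C)C(=O)[CH2:2][CH:3]=[C:9]=O.[N:1]#[N:5]`

`O=[C:9]([CH:3]=[N+:1]=[N-:5])[CH2:2]C1OCCO1>>[N:5]#[N:1].O=[C:9]=[CH:3][CH2:2]C1OCCO1`

One class holds both reactions shown: taken from left to right as drawn, either one is a Wolff rearrangement.

The one change: C2 carries a dimethylcarbamoyl group in the dimethylcarbamoyl member and a 1,3-dioxolan-2-yl group in the 1,3-dioxolan-2-yl member. The link to C2 is the amide carbonyl carbon in one, the ring carbon between the two oxygens in the other.

Left-hand side, for both members: a single molecule. C9 is a ketone carbon bonded to C2 and C3, and C3 carries the diazo unit, with N1 positive and N5 negative. Right-hand side: two molecules, dinitrogen made of N1 and N5, and a ketene with C3 doubly bonded to C9 and C2 now on C3.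

Bond changes, once for both members: C2-C3 forms, C2-C9 breaks, C3-N1 breaks. C9-C3 rises to a double bond. N1-N5, drawn double on the left, is drawn triple on the right.

The varied group sits on C2 on each side, and C2 is itself an atom whose bonds change. Its neighbour among the reacting atoms is C9 on the left-hand side and C3 on the right-hand side. N1 and N5 are further off on the left and stand in a separate molecule on the right.

Neither the kind of energy nor the level changes: each number is an electronic reaction energy at B3LYP-D3(BJ)/def2-SVP; lower means further towards the negative; at 1.0 kcal/mol or less apart, two reaction energies are too close to call; in the solvent model no structure is relaxed again: reactants and products stand as optimised in the gas phase; for both members the reaction energy is taken between the separate, relaxed molecules of the two sides, right-hand side less left-hand side.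

In the gas phase, -18.6 kcal/mol is computed as the reaction energy of the dimethylcarbamoyl member, -23.7 kcal/mol as that of the 1,3-dioxolan-2-yl member: a difference of 5.1 kcal/mol, and the 1,3-dioxolan-2-yl member lies lower.

The dimethylcarbamoyl member's reaction energy in a conductor-like polarizable continuum model of toluene amounts to -18.0 kcal/mol, the 1,3-dioxolan-2-yl member's to -22.1 kcal/mol; the difference comes to 4.1 kcal/mol, and the lower value belongs to the 1,3-dioxolan-2-yl member.

The 1,3-dioxolan-2-yl member's reaction energy less the dimethylcarbamoyl member's equals the energy of an exchange on paper, in which the 1,3-dioxolan-2-yl member's reaction runs forwards and the dimethylcarbamoyl member's backwards.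

The dimethylcarbamoyl member's reaction energy shifts by +0.6 kcal/mol between the gas phase and the conductor-like model of toluene; the 1,3-dioxolan-2-yl member's shifts by +1.6 kcal/mol; the difference was -5.1 kcal/mol and becomes -4.1 kcal/mol: a change of 1.0 kcal/mol.

In this class, where 135 pairs of 108 reactions are counted, the median shift of a reaction energy is 1.4 kcal/mol in size, the median change of a difference 0.3 kcal/mol; eight in ten differences change by 0.6 kcal/mol or less; for the 63 pairs that can be ranked in the gas phase, the ranking in the conductor-like model of toluene is the same in 58, reversed in none and too close to call in 5; this pair is part of that count.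

If the pair is a new one of this class, carry the difference in the gas phase over unchanged; eight times out of ten the difference in the conductor-like model of toluene lies within 0.6 kcal/mol of that; the lower member stays the lower in 58 of 63 pairs that can be ranked; the 0.3 kcal/mol of a difference compares with 1.4 kcal/mol for a reaction energy on its own: at least double; agreement between the two settings is counted; the accuracy of the continuum model is a separate matter.

This pair's own difference changes by 1.0 kcal/mol between the two settings, outside the rule's 0.6 kcal/mol; the 1,3-dioxolan-2-yl member stays the lower member, in the gas phase and in the conductor-like model of toluene.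

How often such an estimate holds was counted on some computed cases of the class; for further cases it may hold less often.

The gas-phase reaction energies are better taken from ωB97M-V/def2-TZVP, which on the same geometries gives -30.2 kcal/mol for the dimethylcarbamoyl member and -35.3 kcal/mol for the 1,3-dioxolan-2-yl member.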